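`C[Se:1]c1cccc(C#N)c1.C1CC1[C:4](=[O:9])[O:6][OH:3]`

Start with what sits around the reacting atoms. Se1 carries a methyl group and a benzene ring, and that ring has a cyano group meta to the selenium. In the partner, C4 carries a cyclopropyl group and O9, and O6 ties C4 to O3, which holds H3. Written out in full, the step is `C[Se:1]c1cccc(C#N)c1.C1CC1[C:4](=[O:9])[O:6][OH:3]>>C[Se@:1](c1cccc(C#N)c1)=[O:3].C1CC1[C:4]([OH:9])=[O:6]`.

As drawn, from left to right, this step is an oxidation of a selenide to the selenoxide by a peracid.

Reading the drawing bond by bond, Se1-O3 forms, O3-O6 breaks, O3-H3 breaks and H3-O9 forms. On the acid side, O6-C4 rises to a double bond and C4-O9 drops to a single bond. O3 ends up on the selenium, and H3 ends up on O9.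

Before I quote a barrier for this step, I want to know which barrier I am quoting. How high is the saddle point above the complex of the two partners? Is that one number, or does it move when the same structures are scored by another method? And what does a solvent around the pair do to it?

First the convention: the level is ωB97M-V/def2-TZVP//B3LYP-D3(BJ)/def2-SVP in the gas phase, the energies are given in electronic energy and a barrier is counted from the complex of the two partners, unless something else is named. On that footing the step faces a barrier of 24.1 kcal/mol in electronic energy above the complex of the two partners at ωB97M-V/def2-TZVP//B3LYP-D3(BJ)/def2-SVP in the gas phase.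

Now leave every atom where it is and swap only the method that scores the energy. Keeping the structures of the saddle point and of the minima on both sides as B3LYP-D3(BJ)/def2-SVP gave them, the barrier in electronic energy above the complex of the two partners in the gas phase is 15.3 kcal/mol at B3LYP-D3(BJ)/def2-SVP, 8.6 kcal/mol at B3LYP/6-31G(d), 13.2 kcal/mol at B3LYP-D3(BJ)/def2-TZVP, 27.4 kcal/mol at M06-2X/def2-TZVP and 24.1 kcal/mol at ωB97M-V/def2-TZVP.

How does each change read against the method that built the structures? With B3LYP-D3(BJ)/def2-SVP as the reference, B3LYP/6-31G(d)//B3LYP-D3(BJ)/def2-SVP gives a barrier, counted from the complex of the two partners, that is 6.7 kcal/mol lower, in electronic energy in the gas phase. Keep that reference and change the method again. With B3LYP-D3(BJ)/def2-SVP as the reference, B3LYP-D3(BJ)/def2-TZVP//B3LYP-D3(BJ)/def2-SVP gives a barrier, counted from the complex of the two partners, that is 2.1 kcal/mol lower, in electronic energy in the gas phase. One more method, same reference. With B3LYP-D3(BJ)/def2-SVP as the reference, M06-2X/def2-TZVP//B3LYP-D3(BJ)/def2-SVP gives a barrier, counted from the complex of the two partners, that is 12.1 kcal/mol higher, in electronic energy in the gas phase.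

Then the surroundings, with two solvents, each treated in two ways. For the first solvent, the barrier, counted from the complex of the two partners, falls by 3.9 kcal/mol on the way from the gas phase into a conductor-like polarizable continuum model of acetonitrile, at B3LYP-D3(BJ)/def2-SVP, in electronic energy. With its second model, the barrier, counted from the complex of the two partners, falls by 3.8 kcal/mol on the way from the gas phase into the SMD (solvation model based on density) continuum model of acetonitrile, at B3LYP-D3(BJ)/def2-SVP, in electronic energy. Turning to the other solvent, the barrier, counted from the complex of the two partners, falls by 1.9 kcal/mol on the way from the gas phase into a conductor-like polarizable continuum model of toluene, at B3LYP-D3(BJ)/def2-SVP, in electronic energy. With its second model, the barrier, counted from the complex of the two partners, falls by 2.5 kcal/mol on the way from the gas phase into the SMD (solvation model based on density) continuum model of toluene, at B3LYP-D3(BJ)/def2-SVP, in electronic energy.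

That leaves the question of where the step leads, from the complex to the selenoxide and the acid.

The path shows a reaction energy that comes to -31.5 kcal/mol in electronic energy between the minima at the two ends of the path at B3LYP-D3(BJ)/def2-SVP in the gas phase.

The step has a reaction energy that comes to -34.0 kcal/mol in electronic energy between the minima at the two ends of the path at ωB97M-V/def2-TZVP//B3LYP-D3(BJ)/def2-SVP in the gas phase.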